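`[H]/N=[C:2](\C)[C:5](=[O:4])[C:3](=C)C`

Take C2, C3, C5 and O4: which bonds among them have to be made and broken? Here is the reaction as drawn: `[H]/N=[C:2](\C)[C:5](=[O:4])[C:3](=C)C>>[O+:4]#[C-:5].[H]/N=[C:2](\C)[C:3](=C)C`.

In this step a carbon-carbon bond forms, two carbon-carbon bonds break and a carbon-oxygen double bond becomes a triple bond; the steps of its class, steps that start from one molecule, taken from two public data sets and computed anew, all share this pattern of bonds between the same elements. The class takes in which changing bonds share an atom and leaves out all else in a structure; in size the members go up to 10 non-hydrogen atoms.

What is the starting molecule? It is an open chain with a ketone carbon, C5, double-bonded to O4 and single-bonded to two further carbons. On one side stands C2, an imine carbon: it carries a methyl group and a double bond to a nitrogen that bears one hydrogen. On the other side stands C3, which carries a methyl group and a double bond to a methylene end. What happens at C5? C5-C2 breaks and C5-C3 breaks, and C5 and O4 end as carbon monoxide, drawn with a triple bond, a negative formal charge on C5 and a positive formal charge on O4. And the other product? It is an open chain whose new bond is C2-C3: the imine carbon C2 now bears C3 in the place of C5. What does the saddle point look like? Three of the four labelled atoms form a ring there, and the other labelled atom lies outside it.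

In this class one molecule passes through the saddle point; level, geometries and harmonic frequencies: B3LYP-D3(BJ)/def2-SVP, gas phase; both barriers count from the minimum at the reactant end of the path. Zero-point energy is what a molecule's vibrations keep at absolute zero; a barrier takes in its change from starting point to saddle point. This step has an electronic barrier of 84.1 kcal/mol; with zero-point energy it stands at 79.8 kcal/mol: a correction of -4.3 kcal/mol. -3.2 kcal/mol is the median correction over 36 of the class's steps, and -4.1 kcal/mol to -2.7 kcal/mol holds four in five of them; the step told here lies under that range. For a further step of the class: its electronic barrier less 3.2 kcal/mol, margin 0.9 kcal/mol: enough in at least four of five counted steps. For this step the median correction gives 80.9 kcal/mol, the computed barrier 79.8 kcal/mol: a gap of 1.1 kcal/mol, outside the margin.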